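Which bonds change in this bicyclic compound as it splits in two, and what stands on each side of the arrow?

Begin with the groups at the reacting carbons, which the labelled drawing shows: `N#C[C:2]1=[C:9](C#N)[C@@H:6]2[CH2:11][CH2:5][C@H:8]1[CH:10]=[C:4]2c1ccccc1Cl>>N#C[c:2]1[c:9](C#N)[cH:6][c:4](-c2ccccc2Cl)[cH:10][cH:8]1.[CH2:11]=[CH2:5]`. As drawn, from left to right, this step is a retro-Diels-Alder loss of an alkene from a bicyclooctadiene to an arene.

The reactant has two bridgehead carbons, C6 and C8, each bearing one hydrogen and each drawn as a stereocentre. Three bridges join them. One is the saturated pair of methylene groups C11 and C5, with C11 bonded to C6 and C5 bonded to C8. The second is C9-C2, a double bond as drawn, with a cyano group on each of its two carbons. The third is C10-C4, also a double bond as drawn, with a hydrogen on C10 and an ortho-chlorophenyl group on C4.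

The product side holds two molecules: ethene and a benzene ring carrying both cyano groups on neighbouring carbons and the ortho-chlorophenyl group on the carbon para to C2. Two bonds break, C6-C11 and C8-C5, and these are the bonds that tie the methylene pair to the bridgeheads. C5-C11 rises to a double bond, and that unit is the ethene. C6-C9, C6-C4, C2-C8 and C8-C10, single bonds in the reactant, gain double-bond character as ring bonds of the arene. C9-C2 and C10-C4 become ring bonds of the arene as well. The arene has no stereocentre.

A single level serves throughout, B3LYP-D3(BJ)/def2-SVP in the gas phase, for geometries and harmonic frequencies too; the class is one in which one molecule becomes two; both reaction energies are taken between the separate, relaxed molecules of the two sides, the reactant side's energy being taken off the product side's. The electronic reaction energy of this step, 6.1 kcal/mol, becomes 1.2 kcal/mol with zero-point energy: the correction amounts to -4.9 kcal/mol. Zero-point energy is what vibrations hold even at absolute zero; one molecule ends as two, so some vibrations have turned into free motion, and the product side holds less zero-point energy. Over 8,144 computed steps of every class in which one molecule becomes two (up to 24 non-hydrogen atoms), the median correction is -3.8 kcal/mol, four in five from -5.0 kcal/mol to -2.4 kcal/mol; for a step whose class is not counted, that gives: electronic reaction energy less 3.8 kcal/mol, margin 1.4 kcal/mol. For the 149 steps counted in this class alone the correction has a median of -4.4 kcal/mol and spans -4.9 kcal/mol to -3.6 kcal/mol in four cases of five; this step lies at the lower end of that range. For a further step of the class: take 4.4 kcal/mol off its electronic reaction energy to obtain the one with zero-point energy; margin 0.8 kcal/mol (how far that range reaches from its median); the two margins come from how far the corrections scatter; the error of the level itself is in neither. On this step the coarser rule gives 2.3 kcal/mol against 1.2 kcal/mol computed: 1.1 kcal/mol apart, inside the coarser rule's margin of 1.4 kcal/mol. Worked with the class's median, 6.1 kcal/mol less 4.4 kcal/mol comes to 1.7 kcal/mol, 0.5 kcal/mol from the computed 1.2 kcal/mol, inside the class's margin of 0.8 kcal/mol; on this step the class's rule is the closer of the two.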